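How far along its path does the saddle point lie when this fluorinated bicycle gives up carbon dioxide, and how does that compare with other steps of its kind?

Look first at the groups on the reacting atoms in the step as drawn, `C[C:1]1=[C:5](c2ccccc2)[C@@:9]2(F)[C:4](=O)[O:2][C@@H:8]1[CH:3]=[CH:10]2>>O=[C:4]=[O:2].C[c:1]1[cH:8][cH:3][cH:10][c:9](F)[c:5]1-c1ccccc1`. In the reactant, C9 carries the fluorine atom, and it is a bridgehead with C4, C5 and C10 as its neighbours. The other bridgehead, C8, carries one hydrogen and has O2, C1 and C3 as its neighbours. Three links of two atoms each run between these bridgeheads. The first is the ester group: C4 bears a doubly bonded oxygen and is joined to O2. The second link is the double bond C5-C1, where C5 bears a phenyl group and C1 a methyl group. The third link is the double bond C10-C3, and each of its carbons carries one hydrogen. The phenyl-bearing C5 therefore stands next to the fluorine-bearing C9, and the methyl-bearing C1 stands next to C8.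

As drawn, from left to right, this step is a retro-Diels-Alder loss of carbon dioxide from the bicyclic adduct of a 2-pyrone and an alkyne.

Now follow the atoms through the step. Two bonds break: C9-C4 and C8-O2. These are the two bonds that tie the ester link to the bridgeheads, so that link comes away whole. C4, O2 and the carbonyl oxygen leave as carbon dioxide, and O2-C4 rises to a double bond. The six carbons C1, C5, C9, C10, C3 and C8 stay joined in their ring, which is drawn as a benzene ring in the product. C9 goes from four neighbours to three, and so does C8, which keeps its hydrogen. Every group stays where it was: the methyl group on C1, the phenyl group on C5 and the fluorine atom on C9. C8, C3 and C10 each carry one hydrogen. In the product the phenyl group on C5 thus stands between the methyl-bearing C1 and the fluorine-bearing C9.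

At B3LYP-D3(BJ)/def2-SVP in the gas phase: electronic energies, counted from the minimum at the reactant end of the path; a bond's progress is the share made of its change in Wiberg bond order between the path's two ends. This step's barrier is 14.7 kcal/mol and its reaction energy -53.5 kcal/mol. At the saddle point C9-C4 measures 1.76 Å (bond order 0.62) and C8-O2 measures 1.92 Å (bond order 0.45). On the mean the two breaking bonds have come 39% of their way at the saddle point; the 372 steps of its class computed alike show a median of 39%, eight of ten between 36% and 41%: this step lies inside that span. Cut in two at their median reaction energy, -53.4 kcal/mol, these steps stand so: the more downhill half has its saddle points at a median of 39%, the other half at 39%: within a point of each other: in this class the two halves do not part; this step is of the more downhill half. Taken class by class, 167 classes computed alike: the classes' saddle points lie at a median of 26% in the third with the most downhill median reaction energies (-107.9 kcal/mol to -35.0 kcal/mol), 39% in the middle third, 51% in the third at the uphill end (-7.8 kcal/mol to +38.4 kcal/mol); this step's class, at -53.4 kcal/mol, belongs to the first third; for related steps textbooks know this direction, the more downhill the earlier the saddle point, as the Hammond postulate. Of every 100 steps of this step's class 0 have the bond in C9-C4's place further along at the saddle point, 83 the one in C8-O2's place, and in 17 the two are level or no call can be made; in this step C8-O2 is the further along. On a next step of this step's class allow for 3 points to either side of the class's median: eight of ten or more of its steps lie within that.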